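The methoxy member: `C[C:6](C)=[S+:1][O-:3].CO/[CH:8]=[CH:4]/C=O>>CO[C@H:8]1[C:6](C)(C)[S:1][O:3][C@@H:4]1C=O`

The trifluoromethyl member: `C[C:6](C)=[S+:1][O-:3].O=C/[CH:4]=[CH:8]/C(F)(F)F>>C[C:6]1(C)[S:1][O:3][C@H:4](C=O)[C@H:8]1C(F)(F)F`

As drawn, from left to right, either reaction is a 1,3-dipolar cycloaddition of a sulfine (a thiocarbonyl oxide) to an alkene.

Same in both: the sulfine, the formyl group and the ring that closes. The sulfine carries two methyl groups on C6; C6 is double-bonded to S1, and S1 holds O3. As drawn, S1 has the formal plus charge and O3 the formal minus. The alkene partner has its double bond between C8 and C4, with a formyl group on C4. Two bonds form, C6-C8 and O3-C4, and no bond breaks as drawn. C6-S1 drops to a single bond, and so does C8-C4.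

The one change between the members is the group on C8. The methoxy member has a methoxy group there, bonded to C8 through its oxygen; the trifluoromethyl member has a trifluoromethyl group, bonded to C8 through its carbon. Either group sits directly on a reacting atom, the one that gains the new bond to C6. Each product is a saturated five-membered ring running C6, S1, O3, C4, C8, with sulfur bonded to oxygen and no formal charges. It keeps both methyl groups on C6, the formyl group on C4 and the member's own group on C8.

No lower barrier is named where the two lie within 1.0 kcal/mol; one set of geometries, from B3LYP-D3(BJ)/def2-SVP, serves both levels; both members' barriers are counted from the separated molecules; every barrier below is an electronic energy in the gas phase. The members are compared by their endo transition states, and the exo ones are left out.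

The methoxy member comes to a barrier of 34.0 kcal/mol at M06-2X/def2-TZVP, the trifluoromethyl member to one of 22.6 kcal/mol; the trifluoromethyl member's is the lower by 11.4 kcal/mol.

The barriers at ωB97M-V/def2-TZVP are 33.9 kcal/mol for the methoxy member and 22.3 kcal/mol for the trifluoromethyl member; the trifluoromethyl member's is the lower by 11.6 kcal/mol.

Set against M06-2X/def2-TZVP, ωB97M-V/def2-TZVP moves the methoxy member's barrier by -0.1 kcal/mol and the trifluoromethyl member's by -0.3 kcal/mol; taken as the trifluoromethyl member's barrier less the methoxy member's, the gap is -11.4 kcal/mol at M06-2X/def2-TZVP and -11.6 kcal/mol at ωB97M-V/def2-TZVP, a move of 0.2 kcal/mol.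

Among 481 counted pairs that 378 reactions of the class form, barriers move by 0.3 kcal/mol in the median, gaps by 0.2 kcal/mol, each taken without its sign; in eight of ten pairs the gap moves by 0.4 kcal/mol at most; of the 337 pairs whose gap is called at M06-2X/def2-TZVP, the order at ωB97M-V/def2-TZVP is the same in 320, the reverse in none and too close to call in 17; the count takes in this pair too.

For a further pair of this class, carry the gap over from M06-2X/def2-TZVP to ωB97M-V/def2-TZVP unchanged and allow 0.4 kcal/mol, which covers eight cases of ten; a single barrier moves further, though by less than twice as much: 0.3 kcal/mol in the median against 0.2 kcal/mol; these numbers leave aside how near either level comes to the truth.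

The gap of this pair moves by 0.2 kcal/mol, which lies within the 0.4 kcal/mol that covers eight cases of ten; the order of the two holds, with the trifluoromethyl member the lower at M06-2X/def2-TZVP as at ωB97M-V/def2-TZVP.

How often such an estimate holds was counted on some computed cases of the class; for further cases it may hold less often.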